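`C[Si](C)(C)O[C:2]1=[C:6](C)[CH2:5]C[CH2:7]1`

A trimethylsilyloxy group sits on C2 and a methyl group on C6 in the step `C[Si](C)(C)O[C:2]1=[C:6](C)[CH2:5]C[CH2:7]1>>C[Si](C)(C)O[C:2]1=[CH:7]C[CH:5]=[C:6]1C.[H][H]`. As drawn, from left to right, this step is a loss of dihydrogen from a five-membered ring (a 1,4-elimination across the ring). The reactant is a silyl enol ether of a cyclopentene ring: C2 and C6 share the ring's one double bond, and the oxygen on C2 carries the silicon with its three methyl groups. C5 stands next to C6, and C7 stands next to C2. Each of these two is a ring methylene carbon with no substituent beyond its two hydrogens, and one unlabelled methylene carbon links them. H5 is one of the hydrogens on C5, and H7 is one of those on C7. The bonds H7-C7 and C5-H5 break and H7-H5 forms, so these two hydrogens leave as dihydrogen. C2-C6 drops to a single bond, and C7-C2 and C6-C5 each rise to a double bond. The product is a cyclopentadiene, in which C5 and C7 now bear one hydrogen each. Both barriers are electronic energies in the gas phase, counted from the reactant at its lowest located minimum, on geometries from B3LYP-D3(BJ)/def2-SVP. From M06-2X/def2-TZVP to ωB97M-V/def2-TZVP this step's barrier goes from 66.4 kcal/mol to 65.2 kcal/mol: by -1.2 kcal/mol. In its class 266 steps are computed alike, median move -1.1 kcal/mol; eight of ten of those steps lie between -1.7 kcal/mol and -0.9 kcal/mol: this step lies inside that span. The barrier at ωB97M-V/def2-TZVP of a next step computed alike is estimated by its barrier at M06-2X/def2-TZVP with the class's median added, give or take 0.6 kcal/mol: in the class itself that held for eight of ten or more of the steps. Left as they are, this step's two barriers are 1.2 kcal/mol apart; with the median added the sum reads 65.3 kcal/mol and misses by 0.1 kcal/mol: within the allowance. The 266 steps counted include this step.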